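`Clc1ccccc1[C@@H:6]1[CH:10]=[CH:7][CH2:11][CH:1]=[CH:3]1`

What has to happen at the atoms of this ring for H6 and H11 to leave as one molecule?

The bonds to make and break are marked by the labels in `Clc1ccccc1[C@@H:6]1[CH:10]=[CH:7][CH2:11][CH:1]=[CH:3]1>>Clc1ccccc1-[c:6]1[cH:10][cH:7][cH:11][cH:1][cH:3]1.[H][H]`. The step drawn here, read from left to right, is a loss of dihydrogen from a cyclohexa-1,4-diene to an arene. H6-H11 is the one new bond, and it forms between hydrogens on the two saturated carbons of the six-membered ring. C6-H6 breaks at one of those carbons, and C11-H11 breaks at the other. C6 carries H6 and a chlorophenyl group, with the chlorine on the aryl carbon next to the one bonded to C6, and its ring neighbours are C10 and C3. C11 is a methylene carbon carrying H11 and one further hydrogen, and its ring neighbours are C7 and C1. C6-C10, C6-C3, C7-C11 and C11-C1 are single bonds in the reactant and gain double-bond character as ring bonds of the arene. C10-C7 and C1-C3 are drawn double in the reactant and become ring bonds of that arene. C6 ends with the aryl group as its one substituent, and C11 ends with one hydrogen.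

Nothing was optimised in a solvent model: the gas-phase geometries are kept, and the energy in such a model is computed on them as they are; as its zero a barrier has the reactant at its lowest located minimum; the level is B3LYP-D3(BJ)/def2-SVP throughout, and the kind of energy is electronic. The barrier of this step is 45.9 kcal/mol in the gas phase, 45.5 kcal/mol in a conductor-like polarizable continuum model of toluene; the shift with the change of medium is -0.4 kcal/mol. Across the 117 steps counted in this class, eight of ten shifts lie from -0.3 kcal/mol to -0.1 kcal/mol, around a median of -0.2 kcal/mol; this step belongs to those counted and lies below that span. Turning to a further step of this class, its barrier in the gas phase less 0.2 kcal/mol stands for the one in the conductor-like model of toluene, plus or minus 0.1 kcal/mol, the span's greatest distance from the median; no error of a continuum model is in that margin, only the spread of the shift. With this step's own numbers the rule reads 45.9 kcal/mol less 0.2 kcal/mol, or 45.7 kcal/mol; in the conductor-like model of toluene the calculation finds 45.5 kcal/mol, a distance of 0.2 kcal/mol, outside the margin; without the 0.2 kcal/mol of the rule the gap is 0.4 kcal/mol.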